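The groups on and next to the reacting atoms can be read straight off the drawing: `[CH:3]#[N+:4][CH2-:6].C[C:9](C)=[CH:8]C#N>>C[C:9]1(C)[CH:3]=[N:4][CH2:6][C@@H:8]1C#N`. As drawn, from left to right, this step is a 1,3-dipolar cycloaddition of a nitrile ylide to an alkene.

The first partner, `[CH:3]#[N+:4][CH2-:6]`, is a chain of three heavy atoms: C3, N4 and C6. C3 carries one hydrogen and is joined to N4 by a triple bond. N4 stands in the middle with the formal positive charge and carries no hydrogen. C6 is a methylene end with the formal negative charge, joined to N4 by a single bond. Both ends of the chain are carbons, and each carries hydrogen alone beside its link to N4.

The alkene, `C[C:9](C)=[CH:8]C#N`, has two quite different ends as drawn. C9 carries two methyl groups and no hydrogen. C8 carries one hydrogen and the cyano group, which is attached to C8 through the cyano carbon. The two methyl groups and the cyano group stand unchanged on both sides of the arrow.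

Two bonds form. C3-C9 is a new bond, and it joins the hydrogen-bearing end of the chain to the alkene carbon with the two methyl groups. C6-C8 is a new bond, and it joins the methylene end to the alkene carbon with the cyano group. C9-C8 drops to a single bond.

The product, `C[C:9]1(C)[CH:3]=[N:4][CH2:6][C@@H:8]1C#N`, is new in its five-membered ring of C9, C3, N4, C6 and C8, and it has no formal charges. C3 keeps its hydrogen and now has a double bond to N4. C9 now bears its two methyl groups on a ring carbon with no hydrogen, and C8 bears its hydrogen and the cyano group, with its configuration drawn.

In this class two molecules meet at the saddle point; level, geometries and harmonic frequencies: B3LYP-D3(BJ)/def2-SVP, gas phase; both barriers count from the separated molecules. Zero-point energy is what a molecule's vibrations keep at absolute zero; a barrier takes in its change from starting point to saddle point. A correction of +1.5 kcal/mol leads from 3.1 kcal/mol in electronic energy to 4.6 kcal/mol with zero-point energy. In the 104 reactions counted for this class the median correction is +1.4 kcal/mol, four in five from +1.0 kcal/mol to +1.6 kcal/mol. Among these reactions a correction of +1.4 kcal/mol brought the electronic barrier to the one with zero-point energy, within a margin of 0.4 kcal/mol, in at least four cases in five. This reaction's own sum, 4.5 kcal/mol, misses the computed 4.6 kcal/mol by 0.1 kcal/mol: inside the margin.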